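What can be read off the drawings before any energy is asked for? The dipole `[O-:8][N+:6]#[C:1]Cl` carries a chlorine on C1, next to N6, and its other end is the formally negative O8. The alkene `[CH2:7]=[C:4](C)CC` has an unsubstituted methylene end, C7, while C4 bears a methyl and an ethyl group. In the product `CC[C@@:4]1(C)[CH2:7][C:1](Cl)=[N:6][O:8]1` the bond C1-C7 forms and the bond O8-C4 forms, so a ring closes; C7-C4 drops to a single bond and C1-N6 drops to a double bond.

How high should the climb be? The forecaster reasoned that the chlorine would pull the dipole's frontier orbitals down and that the two alkyl groups would push the alkene's occupied orbital up. It reasoned that bending the linear dipole and pyramidalising the alkene carbons would be the main cost. The two alkyl groups beside O8-C4 were expected to take back part of the electronic help. For the reaction energy, the forecaster argued that two pi bonds would be traded for two sigma bonds with nothing broken, and it thought that the ring and the eclipsed alkyl groups would limit the release.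

What has to be fixed before a number means anything? The convention: barriers are counted from the separated molecules; unless something else is named they are given in electronic energy, in the gas phase, at ωB97M-V/def2-TZVP//B3LYP-D3(BJ)/def2-SVP. On that footing the saddle point stands as an 8.6 kcal/mol barrier in electronic energy above the separated molecules at ωB97M-V/def2-TZVP//B3LYP-D3(BJ)/def2-SVP in the gas phase. On the height of the climb, the blind forecast of 12.0 kcal/mol for the barrier in electronic energy above the separated molecules at ωB97M-V/def2-TZVP//B3LYP-D3(BJ)/def2-SVP in the gas phase was 3.4 kcal/mol too high. The blind forecast of -45.0 kcal/mol for the reaction energy in electronic energy between the separate, relaxed molecules of the two sides at ωB97M-V/def2-TZVP//B3LYP-D3(BJ)/def2-SVP in the gas phase was 19.4 kcal/mol too high.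

What does the vibrational ground state change? In the calculation, going from electronic energy to electronic energy with zero-point energy at B3LYP-D3(BJ)/def2-SVP in the gas phase moves the barrier, counted from the separated molecules, by 0.6 kcal/mol, which counts as about the same. And thermal terms? Here going from electronic energy to enthalpy at B3LYP-D3(BJ)/def2-SVP in the gas phase moves the barrier, counted from the separated molecules, by 0.1 kcal/mol, which counts as about the same. The next kind is free energy, where going from electronic energy to free energy (harmonic, 1 atm) at B3LYP-D3(BJ)/def2-SVP in the gas phase raises the barrier, counted from the separated molecules, by 13.3 kcal/mol. How are the softest vibrations handled? With the alternative treatment the calculation arrives at a 21.2 kcal/mol barrier in free energy (low modes after Grimme, 1 atm) above the separated molecules at ωB97M-V/def2-TZVP//B3LYP-D3(BJ)/def2-SVP in the gas phase. One choice remains. The standard state of a free energy for dissolved species is a fixed concentration of each species, one mole per litre, in place of a fixed gas pressure. With that choice the same saddle point appears as a 19.3 kcal/mol barrier in free energy (low modes after Grimme, 1 M) above the separated molecules at ωB97M-V/def2-TZVP//B3LYP-D3(BJ)/def2-SVP in the gas phase.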